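Look at the board, everyone: `N#CC[C:6](CC#N)=[S+:5][O-:8].FC(F)(F)[C:3]#[CH:9]>>N#CC[C:6]1(CC#N)[S:5][O:8][C:3](C(F)(F)F)=[CH:9]1`. Which bonds have to be made, and which broken? C6-C9 and O8-C3 are the two new bonds, and no bond breaks outright. What gives way, then? C6-S5 drops to a single bond, and C9-C3 drops from a triple to a double bond.

Now take the two molecules one at a time. In `N#CC[C:6](CC#N)=[S+:5][O-:8]` you see a carbon, C6, carrying two cyanomethyl groups and joined by a double bond to S5, and S5 in turn holds O8. As drawn, S5 bears a formal positive charge and O8 a formal negative one. Read C6, S5 and O8 as a chain of three atoms, and you see that its two ends, C6 and O8, are the atoms that take up the new bonds. In `[CH:9]#[C:3]C(F)(F)F` you have the triple bond C9-C3, with a trifluoromethyl group on C3 and a hydrogen on C9. Which end goes where? Read the labels: O8 bonds to C3, the carbon with the trifluoromethyl group, and C6 bonds to C9, the carbon with the hydrogen. Three atoms from one molecule and two from the other: count them, and you have the ring.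

What do you get? You get `N#CC[C:6]1(CC#N)[CH:9]=[C:3](C(F)(F)F)[O:8][S:5]1`. Walk round its five-membered ring: C6, S5, O8, C3, C9, and back to C6. C6 now holds four single bonds, to S5, to C9 and to the two cyanomethyl groups. S5 and O8 carry no formal charge in the product. C9-C3 is the double bond of the ring, with the trifluoromethyl group still on C3 and the hydrogen still on C9. The two cyano groups take no part in any of this. At the saddle point between the two sides, the reacting atoms form a ring of five atoms: C6, S5, O8, C3 and C9.

How high is the barrier to that saddle point?

Each number in a solvent rests on single points at the gas-phase geometries, in electronic energy at B3LYP-D3(BJ)/def2-SVP, and is set against the gas phase; the barrier is counted from the complex of the two partners; up to 0.5 kcal/mol counts as about the same. For this ring closure the calculation finds a barrier of 18.8 kcal/mol in the gas phase. Acetonitrile raises the barrier by 0.4 kcal/mol in the conductor-like model and leaves it unchanged to the tenth of a kcal/mol in SMD: both count as about the same as in the gas phase. Toluene raises the barrier by 0.2 kcal/mol in the conductor-like model and leaves it unchanged to the tenth of a kcal/mol in SMD: both count as about the same as in the gas phase. Acetonitrile and toluene leave the barrier about where the other does, 0.2 kcal/mol apart, both in the conductor-like model. By charge is meant the IAO charge. The labelled atoms are C6, S5 and O8 of the sulfur compound and C3 and C9 of the alkyne, and at them C6-C9 and O8-C3 form, C6-S5 drops to a single bond and C9-C3 drops from a triple to a double bond. Signs aside, the labelled atoms bear 0.39 e less charge at the transition state than at the reactant end of the path. Take 100 steps computed alike whose labelled atoms bear over 0.10 e less charge, signs aside, at the transition state: acetonitrile in the conductor-like model lowers the barrier in 31 of them, leaves it about the same in 37 and raises it in 32; this step is among the 37 with about the same barrier; in SMD acetonitrile leaves this step's barrier about the same. A basis as small as def2-SVP describes oxidised sulfur poorly. This step's gas-phase barrier is better taken from ωB97M-V/def2-TZVP, which on the same geometries gives 25.8 kcal/mol.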